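`N#Cc1ccc(/[CH:9]=[CH:8]/[CH2:5][SiH3:6])cc1`

Exam question: when Si6 moves from C5 to C9 in this step, does it leave one carbon before it reaches the other, and what does the passage cost?

Answer: the step as drawn is `N#Cc1ccc(/[CH:9]=[CH:8]/[CH2:5][SiH3:6])cc1>>N#Cc1ccc([C@H:9]([CH:8]=[CH2:5])[SiH3:6])cc1`. As drawn, from left to right, this step is a 1,3-silyl shift of an allylsilane. In the reactant, Si6 carries three hydrogens and is bonded to the methylene carbon C5. C5 is bonded to C8, and C8 is double-bonded to C9, which bears a benzene ring with the cyano group at the opposite ring position. In the product, C9 holds the ring, one hydrogen, Si6 and C8, and C8 and C5 form a terminal vinyl group. Si6-C9 forms and Si6-C5 breaks. As drawn, C8-C9 drops to a single bond and C5-C8 rises to a double bond. The ring and the cyano group stay as they are in the drawing.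

Does the path pass through a stopping point on the way? The path runs in one stage, and the saddle point is central.

How long are the two bonds at silicon there? The optimised structure has Si6-C9 at 2.35 Å and Si6-C5 at 2.44 Å at the transition state. The two ends of the path have Si6-C5 measuring 1.91 Å at the reactant end of the path and Si6-C9 measuring 1.92 Å at the product end of the path.

How far has each bond come? Bond orders are Wiberg bond orders in the IAO basis and charges are IAO charges, at B3LYP-D3(BJ)/def2-SVP. The two bonds at silicon appear as Si6-C9 with a bond order of 0.24 at the transition state and Si6-C5 with a bond order of 0.20. The carbon chain between them carries C5-C8 with a bond order of 1.35 and C8-C9 with a bond order of 1.19. Si6-C5 stands at 80% of its change in bond order, while Si6-C9 stands at 25% of its change in bond order. On average the two forming and breaking bonds stand at 53% of their change in bond order. As for the sequence, along the path Si6-C9 lags behind Si6-C5.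

What happens to the charge on the two carbons between which silicon travels? For the carbon being left, the calculation has C5 with a charge of -0.51 e at the reactant end of the path, then C5 with a charge of -0.39 e at the transition state. For the receiving carbon, it has C9 with a charge of -0.16 e at the reactant end of the path, then C9 with a charge of -0.27 e at the transition state.

What remains is the cost of the passage. Barriers are counted from the minimum at the reactant end of the path; unless something else is named they are given in electronic energy, in the gas phase, at ωB97M-V/def2-TZVP//B3LYP-D3(BJ)/def2-SVP. The climb to the transition state comes out as a 46.5 kcal/mol barrier in electronic energy above the minimum at the reactant end of the path at ωB97M-V/def2-TZVP//B3LYP-D3(BJ)/def2-SVP in the gas phase. And where does the step end? The calculation closes the path with a reaction energy of 4.6 kcal/mol in electronic energy between the minima at the two ends of the path at ωB97M-V/def2-TZVP//B3LYP-D3(BJ)/def2-SVP in the gas phase.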